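The bonds to make and break in `[CH:1]#[N+:3][O-:2].N#CCOC(=O)[CH:8]=[CH2:6]>>N#CCOC(=O)[C@@H:8]1[CH:1]=[N:3][O:2][CH2:6]1` come in two sorts. C1-C8 and O2-C6 are the two new bonds. C1-N3 drops to a double bond from the triple bond drawn on the left, and C8-C6 drops to a single bond. Nothing breaks outright: every atom joined to a neighbour on the left stays joined to it on the right. Reading this as a synthetic chemist, I see two open-chain pieces going in and one ring coming out.

Take the small partner, `[CH:1]#[N+:3][O-:2]`. It is a nitrile oxide with three heavy atoms in a row: C1 carries one hydrogen, N3 carries the formal plus charge and O2 the formal minus charge. C1 and O2 are the two ends that take on new bonds. The other partner, `[CH2:6]=[CH:8]C(=O)OCC#N`, is an acrylate ester. Its alkene has two carbons: C6 is the bare methylene end, and C8 carries one hydrogen and the ester group. Beyond the ester oxygen come a methylene and then the cyano group, and that side chain passes into the product with none of its bonds touched.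

Now read the product, `N#CCOC(=O)[C@@H:8]1[CH:1]=[N:3][O:2][CH2:6]1`. Walk round the ring from C8: on to C1, then N3, then O2, then C6, and back to C8. That makes a ring of five atoms. The carbon end of the nitrile oxide has gone to the ester-bearing carbon, and the oxygen end has gone to the methylene end of the alkene. C1 keeps its hydrogen, N3-O2 is drawn single on both sides, and the formal charges no longer appear. C8 keeps the ester group and is now a stereocentre. C1-C8 and O2-C6 form in the same step, and at its saddle point the reacting atoms form a ring of five atoms; there the ester carbonyl group is s-cis to the reacting C8-C6 double bond.

Each number in a solvent rests on single points at the gas-phase geometries, in electronic energy at B3LYP-D3(BJ)/def2-SVP, and is set against the gas phase; the barrier is counted from the complex of the two partners; up to 0.5 kcal/mol counts as about the same. The calculation gives this addition a barrier of 16.1 kcal/mol in the gas phase. In acetonitrile the conductor-like model lowers the barrier by 0.8 kcal/mol and SMD lowers it by 1.3 kcal/mol. In toluene the conductor-like model lowers the barrier by 0.4 kcal/mol and SMD lowers it by 0.4 kcal/mol: both count as about the same as in the gas phase. In the conductor-like model the barrier comes out about the same in acetonitrile and in toluene: 0.4 kcal/mol apart. By charge is meant the IAO charge. The labelled atoms are C1, N3 and O2 of the nitrile oxide and C8 and C6 of the alkene, and at them C1-C8 and O2-C6 form, C1-N3 drops to a double bond and C8-C6 drops to a single bond. The labelled atoms bear 0.22 e less charge, whatever its sign, at the transition state than at the reactant end of the path. Of every 100 steps computed alike whose labelled atoms bear over 0.10 e less charge, signs aside, at the transition state, acetonitrile in the conductor-like model lowers the barrier in 31, leaves it about the same in 36 and raises it in 33: this step is one of the 31 with the lower barrier; in SMD acetonitrile lowers this step's barrier.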